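Start at the two ends of the chain in `[H]/N=[CH:6]\[CH2:3][CH2:2][CH:8]=O>>[CH2:2]=[CH2:3].[H]/N=[CH:6]\[CH:8]=O`: an imine group at one end, with C6 as its carbon, and an aldehyde group at the other, with C8 as its carbon. The steps classed with this one are steps that start from one molecule, taken from two public data sets and computed anew; they share one pattern of bonds with it: a carbon-carbon bond forms, two carbon-carbon bonds break and a carbon-carbon single bond becomes a double bond. Membership goes by the changing bonds and by which of them share an atom, not by what else the molecule bears; the largest member has 10 non-hydrogen atoms.

The reactant is one open chain of four carbons, with a nitrogen on C6 and an oxygen on C8. C6 carries one hydrogen and a double bond to the nitrogen, which bears one hydrogen of its own. C8 carries one hydrogen and a double bond to oxygen. C3 and C2 are the two methylene carbons between them: C3 is bonded to C6, C2 is bonded to C8, and C2-C3 links the pair. These four carbons are the reacting atoms, and at the saddle point they form a ring of four atoms. C8-C6 forms, a new bond between the two end carbons. C2-C8 breaks and C3-C6 breaks. C2-C3 rises to a double bond. One molecule becomes two. The methylene pair leaves as ethylene, `C=C`. The other product is `[H]/N=[CH:6]\[CH:8]=O`, where the imine carbon C6 now bears the aldehyde carbon C8 directly.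

In this class one molecule passes through the saddle point; its barriers here are measured from the minimum at the reactant end of the path, at B3LYP-D3(BJ)/def2-SVP, on that level's own geometries and harmonic frequencies, the gas ideal at 1 atm, 298.15 K. The Gibbs free energy of activation is the electronic barrier plus the changes in zero-point energy and thermal enthalpy, plus the entropy term, which is minus the temperature times the change in entropy. A correction of -1.7 kcal/mol leads from this step's barrier of 83.2 kcal/mol in electronic energy to 81.5 kcal/mol in free energy. Among 406 steps of this class the correction runs from -3.5 kcal/mol to -1.0 kcal/mol in four cases of five, with -2.1 kcal/mol as its median; the step told here lies inside that range. An estimate for a further step of the class: its electronic barrier with 2.1 kcal/mol taken off, give or take 1.4 kcal/mol; at least four counted steps in five bear that out. Tried on this step: 83.2 kcal/mol with 2.1 kcal/mol taken off comes to 81.1 kcal/mol; the calculation gives 81.5 kcal/mol: 0.4 kcal/mol off, inside the margin.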